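Which bonds have to be made and broken in `CCOC(=O)[C:6]1=[CH:4][S:8][C@@H:7]1C>>CCOC(=O)/[C:6]([CH:4]=[S:8])=[CH:7]\C`?

As drawn, from left to right, this step is a four-electron ring opening of a 2H-thiete.

S8-C7 breaks, and no two atoms that are apart on the left end up newly bonded on the right. C4-S8 rises to a double bond. C6-C7 rises to a double bond. C4-C6 drops to a single bond.

The reactant is a four-membered ring holding one sulfur and three carbons. In it, S8 has the two neighbours C4 and C7, C4 carries a hydrogen, C6 carries the ethyl ester group, and C7 is a stereocentre with a hydrogen and a methyl group.

The product has no ring: it is a thioaldehyde, with S8 at the end of a chain and bonded to C4 alone. C6 has three carbon neighbours: C4, C7 and the ester carbon. C7 carries a hydrogen and the methyl group and is no longer a stereocentre. The drawing fixes the geometry of the double bond instead, with the methyl group cis to the ester group across C6-C7.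

The energies are electronic, in the gas phase; one set of geometries, optimised at B3LYP-D3(BJ)/def2-SVP, serves both levels; by reaction energy is meant the difference between the reactant and the product, each at its lowest located minimum.

At M06-2X/def2-TZVP this step's reaction energy is 2.0 kcal/mol; at ωB97M-V/def2-TZVP it is 2.6 kcal/mol: a shift of +0.6 kcal/mol.

Among the 106 steps counted for this class, shifts run from +0.6 kcal/mol to +2.1 kcal/mol in eight cases of ten, with a median of +1.4 kcal/mol; among those counted, this step lies at the lower end of that span.

With a further step of this class in hand, the reaction energy at ωB97M-V/def2-TZVP is estimated as the one at M06-2X/def2-TZVP plus 1.4 kcal/mol, give or take 0.8 kcal/mol, as far as that span reaches from the median; it is the shift's spread that the margin measures: how near either level comes to the true value is another matter; 0.8 kcal/mol of margin on a median of 1.4 kcal/mol is more than half: what carries to a further step is the direction of the shift more than its size.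

This step by the rule: 2.0 kcal/mol plus 1.4 kcal/mol comes to 3.4 kcal/mol, where ωB97M-V/def2-TZVP gives 2.6 kcal/mol; the two values lie 0.8 kcal/mol apart, inside the margin; taken over unchanged, the value at M06-2X/def2-TZVP would lie 0.6 kcal/mol from the one at ωB97M-V/def2-TZVP: closer than the rule's estimate.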